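Begin at the reactant end of the path, before any bond has started to change: here stands `C[Se@:6](=[O:1])[CH2:2][CH2:7]C1CCC1`. Selenium, Se6, carries a methyl group, a double bond to the oxygen O1 and a single bond to the methylene carbon C2. C2 is joined to C7, and C7 holds the hydrogen H7 and the ring. That ring has four carbons. The chain between selenium and the ring is two carbons long. O1 and H7 belong to the same molecule, one on Se6 and the other on C7, with C2 in between.

Now the change as drawn: `C[Se@:6](=[O:1])[CH2:2][CH2:7]C1CCC1>>C[Se:6][OH:1].C1CC([CH:7]=[CH2:2])C1`. As drawn, from left to right, this step is a selenoxide syn elimination. Reading across the arrow, H7-O1 forms, H7-C7 breaks and C2-Se6 breaks. One molecule gives two. On the right, `C[Se:6][OH:1]` keeps Se6, O1 and the methyl group, and O1 now carries the former H7. The other product, `[CH2:2]=[CH:7]C1CCC1`, holds the ring, with C7 and C2 as the two carbons of its double bond. C7-C2 gains double-bond character, and Se6-O1 drops from a double to a single bond. Nothing is drawn as happening to the ring or to the methyl group on Se6.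

For the numbers ahead, what follows is electronic energy at B3LYP-D3(BJ)/def2-SVP in the gas phase wherever nothing else is named, with each barrier counted from the minimum at the reactant end of the path. Also, bond orders are Wiberg bond orders in the IAO basis.

Keep an eye on H7-O1, H7-C7 and C2-Se6. In the calculation, 26% into the stretch of the path in which the bonds change, the electronic energy at B3LYP-D3(BJ)/def2-SVP in the gas phase stands at 12.7 kcal/mol above the minimum at the reactant end of the path; H7-O1 is 1.71 Å long (bond order 0.12), H7-C7 is 1.13 Å long (0.80), C2-Se6 is 2.35 Å long (0.69).

Where does the transfer of H7 from C7 to O1 reach its transition state? The transition state comes at 47% of the stretch of the path in which the bonds change. The calculation gives a 19.1 kcal/mol barrier in electronic energy above the minimum at the reactant end of the path at B3LYP-D3(BJ)/def2-SVP in the gas phase for the climb to that point. Beside it stands a 26.9 kcal/mol barrier in electronic energy above the minimum at the reactant end of the path at ωB97M-V/def2-TZVP//B3LYP-D3(BJ)/def2-SVP in the gas phase.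

How far have H7-O1, H7-C7 and C2-Se6 come there? The three forming and breaking bonds have made 47% of their change in bond order at the transition state, on average: by that measure (under 40% early, over 60% late) it is central; where it lies on the way, in per cent of the stretch, is another measure. The optimised structure also has this: at the transition state, H7-O1, H7-C7 and C2-Se6 are about equally far along.

Now stay with the same three bonds, H7-O1, H7-C7 and C2-Se6. On the computed path, 51% into the stretch of the path in which the bonds change, the electronic energy at B3LYP-D3(BJ)/def2-SVP in the gas phase stands at 17.5 kcal/mol above the minimum at the reactant end of the path; H7-O1 is 1.17 Å long (bond order 0.54), H7-C7 is 1.45 Å long (0.33), C2-Se6 is 2.51 Å long (0.36).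

At 51% of that stretch the path is not yet at its end: the energy there lies 24.2 kcal/mol above the minimum at the product end of the path. The step carries a -6.7 kcal/mol reaction energy in electronic energy between the minima at the two ends of the path at B3LYP-D3(BJ)/def2-SVP in the gas phase.

Do H7-C7 and H7-O1 change together, or one after the other? Along the path H7-C7 and H7-O1 change together. And where does each of the three bonds reach the midpoint of its change? H7-O1 reaches half of its change at 48% of the stretch of the path in which the bonds change, H7-C7 reaches half of its change at 48% of that stretch, and C2-Se6 reaches half of its change at 49% of that stretch.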